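`c1nc2n(nc(-c3[c:3]c(cc(c3)Cl)OC[CH:4]=[CH2:5])c2c(N)n1)C1Cc2c(cccc2)C1`

Note to self: begin with the drawing. C3 is a ring carbon with no hydrogen on it, the radical centre of the reactant. One ring neighbour of C3 carries the allyloxy group, and the other carries the fused pyrazole-pyrimidine unit. The chlorine stands opposite C3 across the ring. In the allyl chain, the oxygen is joined to a methylene, then to C4, which is double-bonded to the terminal methylene C5.

The step as drawn: `c1nc2n(nc(-c3[c:3]c(cc(c3)Cl)OC[CH:4]=[CH2:5])c2c(N)n1)C1Cc2c(cccc2)C1>>c1(c2c(-c3cc(cc4OC[CH:4][CH2:5][c:3]34)Cl)nn(C3Cc4c(C3)cccc4)c2ncn1)N`

The step is an attack of an aryl radical on an allyl group that closes a six-membered ring.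

Comparing the two sides, C5-C3 forms and no drawn bond breaks. C5-C4 turns into a single bond. In the product, C4 carries the radical, and a new ring holds the oxygen.

What is open: how far apart are C5 and C3 in the transition structure, and what does the alkene bond look like there? The computation yields a C5-C3 length of 2.34 Å at the transition state, against C5-C3 measuring 1.51 Å at the path's end. On the alkene side, the optimised structures have C5-C4 of length 1.33 Å in the path's first minimum, C5-C4 measuring 1.35 Å at the transition state and C5-C4 measuring 1.48 Å at the product end.

Now the energies: barriers count from the minimum at the start of the path, in gas-phase electronic energy. Behind both geometries and energies stands OrbMol v2 (a neural network potential).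

How high is the climb? This step has a barrier of 3.3 kcal/mol. The path was followed from one initial conformer.

And where does the step finish? The calculation puts it at a reaction energy of -41.1 kcal/mol from the first minimum to the last. The potential imitates ωB97M-V/def2-TZVPD.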